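I have acetic acid and methyl vinyl ether here: which bonds change between them, and how far does the barrier depend on the kind of calculation?

Start with what is drawn. In acetic acid, `C[C:9](=O)[OH:7]`, C9 bears a methyl group and a carbonyl oxygen, and O7 is the hydroxyl oxygen bonded to it. In methyl vinyl ether, `CO[CH:4]=[CH2:5]`, C4 bears a methoxy group and one hydrogen, and C5 is the methylene end of the double bond. The whole reaction as drawn is `C[C:9](=O)[OH:7].CO[CH:4]=[CH2:5]>>CO[CH:4]([C:9](C)=O)[CH2:5][OH:7]`. In this step, as in every member of its class, a carbon-carbon bond forms, a carbon-oxygen bond forms, a carbon-oxygen bond breaks and a carbon-carbon double bond becomes a single bond; the members are steps that start from two molecules, all from a public data set and recomputed here. For the class it counts which bonds change and which of them share an atom, nothing else in the molecules; no member has more than 10 non-hydrogen atoms.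

Now the bonds, by their labels. C9-O7 is the single bond between the carbonyl carbon and the hydroxyl oxygen of the acid, and it breaks. C9 finds its new partner at C4, the carbon with the methoxy group, and C4-C9 is a new bond. O7 finds its new partner at C5, the methylene end, and C5-O7 is a new bond. C4-C5 drops to a single bond. At the saddle point, C4, C5, O7 and C9 form a ring of four atoms. In the product, `CO[CH:4]([C:9](C)=O)[CH2:5][OH:7]`, C4 now bears an acetyl group through C9, which makes C9 a ketone carbon, and C5 now bears a hydroxyl group through O7.

On geometries from B3LYP-D3(BJ)/def2-SVP throughout: electronic energies in the gas phase, with barriers from the separated molecules. -5.8 kcal/mol: by so much this step's barrier moves from B3LYP/def2-SVP, 70.4 kcal/mol, to B3LYP-D3(BJ)/def2-SVP, 64.6 kcal/mol. In its class, 179 steps computed alike, the same change comes to -6.4 kcal/mol in the median and to between -8.1 kcal/mol and -5.2 kcal/mol in eight of ten: this step lies inside that span. Take the barrier at B3LYP/def2-SVP of a next step computed alike and add the median of its class; the barrier at B3LYP-D3(BJ)/def2-SVP should lie within 1.7 kcal/mol of that: eight of ten or more of the counted steps lay inside. Taken as it is, this step's barrier at B3LYP/def2-SVP misses the one at B3LYP-D3(BJ)/def2-SVP by 5.8 kcal/mol; adding the median gives 64.0 kcal/mol and leaves 0.6 kcal/mol: within the allowance. This step belongs to the 179 steps counted.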